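`CC[C:6]#[N+:4][N-:3]C.Fc1ccc([C:2]#[CH:8])cc1>>CC[c:6]1[n:4][n:3](C)[c:2](-c2ccc(F)cc2)[cH:8]1`

`CC[C:6]#[N+:4][N-:3]C.CC(C)(C)[C:2]#[CH:8]>>CC[c:6]1[n:4][n:3](C)[c:2](C(C)(C)C)[cH:8]1`

Read from left to right, both reactions drawn here are of one class: each is a 1,3-dipolar cycloaddition of a nitrile imine to an alkyne.

The 4-fluorophenyl member and the tert-butyl member differ in one group, the substituent on C2 of the alkyne: a 4-fluorophenyl ring in the 4-fluorophenyl member and a tert-butyl group in the tert-butyl member. The nitrile imine is the same molecule in both. Its carbon C6 carries an ethyl group and is joined by a triple bond to N4, which bears the formal positive charge. N4 is bonded to N3, which bears the formal negative charge and a methyl group. Each alkyne is terminal: C2 is joined by a triple bond to C8, and C8 carries one hydrogen. In both members two bonds form, C6-C8 and N3-C2, and no drawn bond breaks. C6-N4 and C8-C2, both triple as drawn in the reactants, remain in the product as ring bonds. The group that is changed therefore sits directly on a reacting atom, at one end of the new N3-C2 bond. Each product is a pyrazole, a ring of five atoms running C6, N4, N3, C2, C8, with no formal charges. In it the ethyl group stands on C6, the methyl group on N3, the hydrogen on C8, and the changed group on C2, beside N3.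

All barriers here are electronic energies from one level, B3LYP-D3(BJ)/def2-SVP; one set of geometries, from the gas phase, serves both media; either member's barrier starts from the separated molecules; which barrier is the lower is said only for gaps over 1.0 kcal/mol.

In the gas phase one finds a barrier of 2.2 kcal/mol for the 4-fluorophenyl member and of 4.6 kcal/mol for the tert-butyl member; the gap is 2.4 kcal/mol, and the lower barrier is the 4-fluorophenyl member's.

The 4-fluorophenyl member's barrier stands at 4.2 kcal/mol and the tert-butyl member's at 6.8 kcal/mol in a conductor-like polarizable continuum model of acetonitrile, a gap of 2.6 kcal/mol with the 4-fluorophenyl member as the lower.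

The 4-fluorophenyl member's barrier moves by +2.0 kcal/mol from the gas phase to the conductor-like model of acetonitrile, the tert-butyl member's by +2.2 kcal/mol; with its sign, as the tert-butyl member's barrier less the 4-fluorophenyl member's, the gap reads +2.4 kcal/mol and then +2.6 kcal/mol: a move of 0.2 kcal/mol.

Across 59 counted pairs of 82 reactions in this class, the same change of medium moves a barrier by 1.8 kcal/mol in the median and a pair's gap by 0.5 kcal/mol, sizes without sign; eight of ten gaps move by 1.0 kcal/mol or less; 28 of the pairs have a gap that is called in the gas phase: in the conductor-like model of acetonitrile the order is kept in 22 of these, turned round in none and too close to call in 6; this pair is one of those counted.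

When a further pair of the class is taken up, what the gap is in the gas phase serves as the estimate in the conductor-like model of acetonitrile, and eight of ten stay within 1.0 kcal/mol of that; a single barrier is another matter: its median move, 1.8 kcal/mol, is at least twice the gap's, 0.5 kcal/mol; these numbers leave aside how near the continuum model comes to the truth.

Here the gap moves by 0.2 kcal/mol, which is within the allowance of 1.0 kcal/mol; the order of the two holds, with the 4-fluorophenyl member the lower in the gas phase as in the conductor-like model of acetonitrile.

How often such an estimate holds was counted on some computed cases of the class; for further cases it may hold less often.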